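`C[Si:9]Cl.C[SiH:4](C)c1ccccc1F`

Si9 in `C[Si:9]Cl` carries a methyl group and a chlorine atom and nothing else. Si4 in `C[SiH:4](C)c1ccccc1F` carries two methyl groups, H4 and a benzene ring with a fluorine atom on the ring carbon next to the one bonded to silicon. The reaction as drawn is `C[Si:9]Cl.C[SiH:4](C)c1ccccc1F>>C[Si@H:9](Cl)[Si:4](C)(C)c1ccccc1F`. As drawn, from left to right, this step is an insertion of a silylene into the Si-H bond of a hydrosilane. The silylene in this step bears a chlorine atom on its silicon.

Comparing the two sides, Si4 keeps its two methyl groups and its ring, and Si9 keeps its methyl group and its chlorine atom. The bond Si9-Si4 forms, the bond Si9-H4 forms, and the bond Si4-H4 breaks, all in the same step. Si9 has four neighbours in the product `C[Si@H](Cl)[Si](C)(C)c1ccccc1F`. How high is the saddle point between the two sides, and what number does that height take as the kind of energy changes? Where does the step lead?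

What follows is electronic energy at ωB97M-V/def2-TZVP on geometries from B3LYP-D3(BJ)/def2-SVP in the gas phase, with each barrier counted from the separated molecules, wherever nothing else is named. The bare electronic energy is the starting point, and for it the calculation gives a 2.3 kcal/mol barrier in electronic energy above the separated molecules at ωB97M-V/def2-TZVP//B3LYP-D3(BJ)/def2-SVP in the gas phase. The next kind of energy carries the zero-point energy. With it the step shows a 3.3 kcal/mol barrier in electronic energy with zero-point energy above the separated molecules at ωB97M-V/def2-TZVP//B3LYP-D3(BJ)/def2-SVP in the gas phase. At B3LYP-D3(BJ)/def2-SVP in the gas phase, electronic energy with zero-point energy in place of electronic energy moves the barrier, counted from the separated molecules, by 1.0 kcal/mol: the two values count as about the same. Enthalpy is the next kind, and the same saddle point then stands at a 2.9 kcal/mol barrier in enthalpy above the separated molecules at ωB97M-V/def2-TZVP//B3LYP-D3(BJ)/def2-SVP in the gas phase. At B3LYP-D3(BJ)/def2-SVP in the gas phase, enthalpy in place of electronic energy moves the barrier, counted from the separated molecules, by 0.6 kcal/mol: the two values count as about the same.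

Free energy comes next, at first with every mode treated as harmonic. In that treatment the step has a 15.7 kcal/mol barrier in free energy (harmonic, 1 atm) above the separated molecules at ωB97M-V/def2-TZVP//B3LYP-D3(BJ)/def2-SVP in the gas phase. At B3LYP-D3(BJ)/def2-SVP in the gas phase, free energy (harmonic, 1 atm) in place of electronic energy raises the barrier, counted from the separated molecules, by 13.4 kcal/mol. The treatment of the low modes is the next thing to vary. With the low modes after Grimme, the computed value is a 16.7 kcal/mol barrier in free energy (low modes after Grimme, 1 atm) above the separated molecules at ωB97M-V/def2-TZVP//B3LYP-D3(BJ)/def2-SVP in the gas phase.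

The standard state of a free energy for dissolved species is the reference concentration at which every species is taken to stand, in place of a reference pressure of the gas. Changing that reference gives two further values for the same saddle point. The harmonic treatment now yields a 13.8 kcal/mol barrier in free energy (harmonic, 1 M) above the separated molecules at ωB97M-V/def2-TZVP//B3LYP-D3(BJ)/def2-SVP in the gas phase. The low modes after Grimme yield a 14.8 kcal/mol barrier in free energy (low modes after Grimme, 1 M) above the separated molecules at ωB97M-V/def2-TZVP//B3LYP-D3(BJ)/def2-SVP in the gas phase.

What remains is the energy of the step from one end to the other. The step has a reaction energy that comes to -35.0 kcal/mol in electronic energy between the minima at the two ends of the path at B3LYP-D3(BJ)/def2-SVP in the gas phase. It has a reaction energy that comes to -36.4 kcal/mol in electronic energy between the minima at the two ends of the path at ωB97M-V/def2-TZVP//B3LYP-D3(BJ)/def2-SVP in the gas phase.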